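`C[C:2]#[C:1]C.Fc1ccccc1[S:3][OH:8]>>C/[CH:2]=[C:1](\C)[S@@:3](c1ccccc1F)=[O:8]`

`C[C:2]#[C:1]C.Fc1c(F)c(F)c([S:3][OH:8])c(F)c1F>>C/[CH:2]=[C:1](\C)[S@:3](c1c(F)c(F)c(F)c(F)c1F)=[O:8]`

The two reactions drawn here belong to one class: read from left to right, each is a syn addition of a sulfenic acid to an alkyne over five centres, giving the vinyl sulfoxide.

Same in both: the alkyne partner, a four-carbon chain with one methyl group on each end of the triple bond C2-C1. Also the same is the reacting end of the other partner, a sulfenic acid, where S3 carries the hydroxyl group O8-H8. Bond changes, written once for both: two bonds form, C2-H8 and C1-S3, and one breaks, O8-H8. C2-C1 is drawn triple in the alkyne and double in the product.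

Each product has a methyl group and S3 on C1, and a methyl group and the former H8 on C2. O8 stays on S3, drawn with a double bond there, and S3 keeps its aryl ring.

The one thing that changes is that aryl ring on S3. In the 2-fluorophenyl member it carries a single fluorine, on the ring carbon next to the one bonded to S3; the other four open ring positions carry hydrogen. In the pentafluorophenyl member all five of those positions carry fluorine. The ring is bonded directly to S3, an atom that takes on a new bond in this reaction. The fluorines stand further off, on ring carbons, and no atom of the ring is among the reacting atoms.

For either member a barrier is the height above the separated molecules; the energies at both levels rest on the geometries optimised at B3LYP-D3(BJ)/def2-SVP; all barriers here are electronic energies in the gas phase; two barriers that lie 1.0 kcal/mol or less apart count as too close to call.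

At B3LYP-D3(BJ)/def2-SVP the calculation gives 9.5 kcal/mol for the 2-fluorophenyl member and 12.9 kcal/mol for the pentafluorophenyl member; the gap is 3.4 kcal/mol, and the lower barrier is the 2-fluorophenyl member's.

At B3LYP-D3(BJ)/def2-TZVP the barrier is 11.2 kcal/mol for the 2-fluorophenyl member and 14.4 kcal/mol for the pentafluorophenyl member; the 2-fluorophenyl member's is the lower by 3.2 kcal/mol.

Going from B3LYP-D3(BJ)/def2-SVP to B3LYP-D3(BJ)/def2-TZVP, the barrier of the 2-fluorophenyl member moves by +1.7 kcal/mol, that of the pentafluorophenyl member by +1.5 kcal/mol: the gap (the pentafluorophenyl member's barrier less the 2-fluorophenyl member's) goes from +3.4 kcal/mol to +3.2 kcal/mol and so moves by 0.2 kcal/mol.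

For the 274 pairs counted in this class, which 197 reactions make up, the sizes of the moves have these medians: 1.8 kcal/mol for a barrier, 0.4 kcal/mol for a gap; for eight of ten gaps the move is 0.8 kcal/mol or less; of the 119 pairs whose gap is called at B3LYP-D3(BJ)/def2-SVP, the order at B3LYP-D3(BJ)/def2-TZVP is the same in 102, the reverse in none and too close to call in 17; the count takes in this pair too.

With a further pair of the class in view, the gap at B3LYP-D3(BJ)/def2-TZVP is usually found within 0.8 kcal/mol of the gap at B3LYP-D3(BJ)/def2-SVP; against a gap's 0.4 kcal/mol, a barrier's own median move is 1.8 kcal/mol: twice as much or more; these numbers are on the change of level alone, not on how true either level is.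

This pair's own move of the gap, 0.2 kcal/mol, lies within the 0.8 kcal/mol that covers eight cases of ten; the pair's order holds: the 2-fluorophenyl member has the lower barrier at B3LYP-D3(BJ)/def2-SVP and at B3LYP-D3(BJ)/def2-TZVP.

How often such an estimate holds was counted on some computed cases of the class; for further cases it may hold less often.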